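Notes on this step, for later me. Start with what the drawings show.

The heterocycle `OC[c:7]1nc[cH:4][n:9][n:5]1` is a six-membered ring with three nitrogens and a hydroxymethyl group as its one substituent. Reading the labels: C7 carries the hydroxymethyl group and has N5 as one ring neighbour and an unlabelled ring nitrogen as the other. C4 carries one hydrogen and has N9 on one side and an unlabelled ring carbon on the other. N5 and N9 are bonded to each other, so that pair sits side by side, flanked by C7 and C4.

The alkyne `Clc1ccc(C[C:1]#[CH:2])cc1` has a terminal triple bond. C2 carries one hydrogen, and C1 carries a methylene link to a benzene ring with a chlorine para to that link. As drawn, the substituted ring carbon C7 meets the substituted alkyne carbon C1, and C4 meets C2, each of these two carrying a hydrogen.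

The whole step as drawn: `OC[c:7]1nc[cH:4][n:9][n:5]1.Clc1ccc(C[C:1]#[CH:2])cc1>>OC[c:7]1nc[cH:4][cH:2][c:1]1Cc1ccc(Cl)cc1.[N:9]#[N:5]`. Two bonds form, C7-C1 and C4-C2. Two break, C7-N5 and N9-C4. N5 and N9 leave as dinitrogen. The new ring runs through C7, C1, C2 and C4 and keeps the unlabelled nitrogen and carbon.

As drawn, from left to right, this step is a Diels-Alder reaction of a triazine or pyridazine with an alkyne in which dinitrogen leaves in the same kinetic step. From the saddle point the path followed at this level leads down to the aromatic ring and dinitrogen; at the bicyclic adduct's geometry, far below the saddle point, it crosses a nearly flat shelf, falling only a little, without stopping at a minimum: on this path cycloaddition and loss of dinitrogen are one step.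

Conventions: here the level is B3LYP-D3(BJ)/def2-SVP in the gas phase, energies are told in electronic energy and a barrier is measured from the complex of the two partners, save where something else is named, and by bond order is meant the Wiberg bond order in the IAO basis.

Where on the stretch does the transition state lie? The transition state is reached at 17% of the stretch of the path in which the bonds change. How high is it? In the calculation the climb comes out as a 26.4 kcal/mol barrier above the complex of the two partners, in electronic energy at B3LYP-D3(BJ)/def2-SVP in the gas phase. The second figure for the same climb is a 29.2 kcal/mol barrier above the complex of the two partners, in electronic energy at ωB97M-V/def2-TZVP//B3LYP-D3(BJ)/def2-SVP in the gas phase. The path runs in two stages through a single transition state, with no minimum between them.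

How far have the four bonds come at the transition state? Early or late is judged here by the bond orders: on average the four forming and breaking bonds have come 20% of their way at the transition state (early under 40%, late over 60%), which makes it early; the place on the way, in per cent of the stretch, is a second measure.

Now look at C7 and C4 and the four bonds that run from them. 25% of the way along the stretch of the path in which the bonds change, the electronic energy at B3LYP-D3(BJ)/def2-SVP in the gas phase lies 22.1 kcal/mol above the complex of the two partners; C7-C1 measures 2.18 Å (bond order 0.46), C4-C2 measures 1.88 Å (0.64), C7-N5 measures 1.41 Å (1.14), N9-C4 measures 1.42 Å (1.12).

Do the bonds that form and the bonds that break change together, or one after the other? Along the path C7-N5 lags behind C7-C1, and along the path C4-C2 changes before N9-C4. And the two that break, C7-N5 and N9-C4, with respect to each other? Along the path N9-C4 and C7-N5 change together. Where does each bond reach the midpoint of its change? C7-C1 has made half of its change by 35% of the stretch of the path in which the bonds change, and C4-C2 has made half of its change by 28% of that stretch. C7-N5 has made half of its change by 65% of that stretch, and N9-C4 has made half of its change by 65% of that stretch.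

Then come N5 and N9 with their bonds to C7 and C4. 98% of the way along the stretch of the path in which the bonds change, the electronic energy at B3LYP-D3(BJ)/def2-SVP in the gas phase lies 61.0 kcal/mol below the complex of the two partners; C7-C1 measures 1.43 Å (bond order 1.26), C4-C2 measures 1.41 Å (1.36), C7-N5 measures 2.27 Å (0.10), N9-C4 measures 2.32 Å (0.09). The point at 98% of that stretch is not the path's end: its energy stands 30.4 kcal/mol above the minimum at the product end of the path. The calculation gives a -91.4 kcal/mol reaction energy between the minima at the two ends of the path, in electronic energy at B3LYP-D3(BJ)/def2-SVP in the gas phase.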